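A: Structures only at this stage: `CC(=O)[C@]1(C)C[C@@H:3]2[CH:2]=[CH:6][C@H:4]1[N:8]=[N:1]2>>CC(=O)[C@]1(C)C[CH:3]=[CH:2][CH:6]=[CH:4]1.[N:1]#[N:8]`. The forecaster thought that C3-N1 and N8-C4 would break in one event.

B: Name the step before we go on.

A: The step drawn here, read from left to right, is a retro-Diels-Alder loss of dinitrogen from the bridged adduct of an azine and an alkene or allene.

B: Then walk me through the drawing. What is attached to what?

A: C3 and C4 are the two bridgeheads, and three bridges of two atoms each run between them. One bridge is the azo unit, N1 and N8. One is the alkene, C2 and C6. The third is a methylene on C3 joined to a quaternary carbon on C4, and that quaternary carbon bears an acetyl group and a methyl group.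

B: And which bonds must change to reach the product?

A: C3-N1 and N8-C4 break. N1-N8 rises to a triple bond and leaves as dinitrogen. C3-C2 and C4-C6 rise to double bonds, and C6-C2 drops to a single bond. What remains is a six-membered carbon ring with two double bonds, and the acetyl and methyl groups stay on their carbon.

B: From there, what height and what shape of saddle point did the forecaster reach?

A: The forecaster reasoned that the departure of a very stable diatomic would make the step strongly exergonic. It concluded that such a step should pass through an early transition state. The two carbon-nitrogen bonds should be stretched moderately there, and the geometry should still look much like the reactant. The forecaster expected a barrier beneath what a stepwise cleavage to a biradical would need.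

B: Would it treat the two bonds alike?

A: The forecaster judged that they would differ. C3 stands next to the methylene, and C4 stands next to the quaternary carbon with the acetyl group. The forecaster argued that relief on the C4 side and a slight polarisation from the acetyl group should let N8-C4 run ahead. It expected N8-C4 to be somewhat longer than C3-N1 at the transition state, with both in the range of a partially broken single bond.

B: Now the calculation. How far down does the whole step go?

A: Unless something else is named, an energy here is a free energy (harmonic, 1 atm) at ωB97M-V/def2-TZVP on geometries from B3LYP-D3(BJ)/def2-SVP in the gas phase and a barrier is counted from the reactant at its lowest located minimum. For the step as a whole the calculation has a -54.1 kcal/mol reaction energy between the separate, relaxed molecules of the two sides, in free energy (harmonic, 1 atm) at ωB97M-V/def2-TZVP//B3LYP-D3(BJ)/def2-SVP in the gas phase.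

B: And the climb to the saddle point?

A: One set of structures, the saddle point and the minima on both sides as optimised at B3LYP-D3(BJ)/def2-SVP, gives a barrier in free energy (harmonic, 1 atm) above the reactant at its lowest located minimum in the gas phase of 4.5 kcal/mol at B3LYP-D3(BJ)/def2-SVP, 3.6 kcal/mol at B3LYP/6-31G(d), 7.2 kcal/mol at PBE0-D3(BJ)/def2-TZVP, 8.4 kcal/mol at ωB97X-D/6-311+G(d,p) and 8.1 kcal/mol at ωB97M-V/def2-TZVP. The blind forecast of 24.0 kcal/mol for the barrier in free energy (harmonic, 1 atm) above the reactant at its lowest located minimum at ωB97M-V/def2-TZVP//B3LYP-D3(BJ)/def2-SVP in the gas phase was 15.9 kcal/mol too high.

B: Is there anything between reactant and products besides that one saddle point?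

A: The path has a single stage. The saddle point carries a single imaginary frequency of 501i cm-1.

B: Take the lengths then, beginning with C3-N1.

A: The optimised structures have a C3-N1 distance of 1.52 Å at the reactant end of the path and a C3-N1 distance of 1.81 Å at the transition state. The forecast of 2.05 Å for C3-N1 was 0.24 Å too long.

B: And the other side of the ring?

A: Here the path has an N8-C4 distance of 1.52 Å at the reactant end of the path and an N8-C4 distance of 1.83 Å at the transition state. The forecast of 2.15 Å for N8-C4 was 0.32 Å too long. C3-N1 at the transition state, 1.81 Å, and N8-C4, 1.83 Å, are about the same.

B: Lengths leave the bonding open. What do the bond orders say?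

A: The bond orders are of Wiberg's kind, in the IAO basis and the charges are IAO charges, at B3LYP-D3(BJ)/def2-SVP. The saddle point has C3-N1 with a bond order of 0.60 at the transition state and N8-C4 with a bond order of 0.59. Beside these stands N1-N8 with a bond order of 2.32. The carbon chain of the old alkene bridge carries C3-C2 with a bond order of 1.24, C4-C6 with a bond order of 1.24 and C6-C2 with a bond order of 1.60.

B: How do the two carbon-nitrogen bonds pace each other?

A: Along the path N8-C4 and C3-N1 change together, with a synchronicity of 0.99 at the transition state. Of the stretching of the two breaking bonds in the imaginary mode, C3-N1 makes up 52%, and of the stretching of the two breaking bonds in the imaginary mode, N8-C4 makes up 48%.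

B: How far along does that leave them at the saddle point?

A: C3-N1 stands at 35% of its change in bond order at the transition state, and N8-C4 stands at 36% of its change in bond order. On average the two breaking bonds stand at 36% of their change in bond order. The blind forecast that the transition state would be early holds: the saddle point is early.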